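`CC[C:7]1=[CH:6][CH:9]=[CH:1]C1.N#C/[CH:5]=[CH:3]/Cl`

Let us draw the ring of atoms in which the bonds change: C7, C6, C9, C1 from the diene, then C5 and C3 from the alkene. At the saddle point these reacting atoms form a ring of six, and its shape is endo.

The diene is `CC[C:7]1=[CH:6][CH:9]=[CH:1]C1`, a five-membered carbocycle with an ethyl group on C7. Its partner is `N#C/[CH:5]=[CH:3]/Cl`, where C5 bears the cyano group and C3 bears the chlorine. With labels the whole step reads `CC[C:7]1=[CH:6][CH:9]=[CH:1]C1.N#C/[CH:5]=[CH:3]/Cl>>CC[C@@:7]12C[C@@H:1]([CH:9]=[CH:6]1)[C@@H:5](C#N)[C@@H:3]2Cl`.

We go round the ring bond by bond. C7-C3 forms, and C1-C5 forms. C7-C6 drops to a single bond, and C9-C1 drops to a single bond. C6-C9 rises to a double bond. C3-C5 drops to a single bond. The product `CC[C@:7]12[CH:6]=[CH:9][C@H:1](C1)[C@@H:5](C#N)[C@@H:3]2Cl` is bicyclic, with the ethyl group at the bridgehead C7, next to the carbon that holds the chlorine.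

Now we need an energy, so we fix our convention: the level is B3LYP-D3(BJ)/def2-SVP in the gas phase and the energies are given in electronic energy, unless something else is named; a barrier is counted from the separated molecules.

What stays open? How high is the barrier at the level where the geometries were optimised? What do the other levels make of the same optimised structures? And how much energy does the step set free at each of them?

We start with the barriers: with the saddle point and the minima on both sides kept as optimised at B3LYP-D3(BJ)/def2-SVP, the barrier in electronic energy above the separated molecules in the gas phase comes to 9.2 kcal/mol at B3LYP-D3(BJ)/def2-SVP, 15.4 kcal/mol at M06-2X/def2-TZVP, 6.9 kcal/mol at PBE0-D3(BJ)/def2-SVP and 18.1 kcal/mol at ωB97X-D/def2-TZVP.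

Next we write up the reaction energies, level by level. The geometry's own level yields a -29.9 kcal/mol reaction energy in electronic energy between the separate, relaxed molecules of the two sides at B3LYP-D3(BJ)/def2-SVP in the gas phase. Beside it we write a -29.7 kcal/mol reaction energy in electronic energy between the separate, relaxed molecules of the two sides at M06-2X/def2-TZVP//B3LYP-D3(BJ)/def2-SVP in the gas phase. The third entry is a -39.4 kcal/mol reaction energy in electronic energy between the separate, relaxed molecules of the two sides at PBE0-D3(BJ)/def2-SVP//B3LYP-D3(BJ)/def2-SVP in the gas phase. The fourth is a -30.0 kcal/mol reaction energy in electronic energy between the separate, relaxed molecules of the two sides at ωB97X-D/def2-TZVP//B3LYP-D3(BJ)/def2-SVP in the gas phase.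

Now the shifts of the barrier, in the same order of levels. Set against B3LYP-D3(BJ)/def2-SVP, M06-2X/def2-TZVP//B3LYP-D3(BJ)/def2-SVP raises the barrier, counted from the separated molecules, by 6.2 kcal/mol, both in electronic energy in the gas phase. Set against B3LYP-D3(BJ)/def2-SVP, PBE0-D3(BJ)/def2-SVP//B3LYP-D3(BJ)/def2-SVP lowers the barrier, counted from the separated molecules, by 2.3 kcal/mol, both in electronic energy in the gas phase. Set against B3LYP-D3(BJ)/def2-SVP, ωB97X-D/def2-TZVP//B3LYP-D3(BJ)/def2-SVP raises the barrier, counted from the separated molecules, by 8.8 kcal/mol, both in electronic energy in the gas phase.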